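`FC(F)(F)c1ccc([N:1]=[N+:4]=[N-:5])cc1.c1cc([C:9]#[CH:2])ccn1>>FC(F)(F)c1ccc(-[n:1]2[n:4][n:5][cH:2][c:9]2-c2ccncc2)cc1`

`C[Si](C)(C)[N:1]=[N+:4]=[N-:5].c1cc([C:9]#[CH:2])ccn1>>C[Si](C)(C)[n:1]1[n:4][n:5][cH:2][c:9]1-c1ccncc1`

Read from left to right, both reactions drawn here are of one class: each is a 1,3-dipolar cycloaddition of an azide to an alkyne.

In both the 4-(trifluoromethyl)phenyl member and the trimethylsilyl member the alkyne partner is the same molecule: a pyridine ring with an ethynyl group on the carbon opposite the ring nitrogen. C9 is the internal alkyne carbon, joined to the pyridine ring, and C2 is the terminal alkyne carbon, which carries the one alkyne hydrogen. The other partner in each member is an organic azide, a chain of three nitrogen atoms: N1 carries the substituent, N4 is the central atom with a formal positive charge, and N5 is the terminal atom with a formal negative charge. In both members two bonds form, N1-C9 and N5-C2, and no bond is drawn as breaking. C9-C2 is a triple bond in the alkyne and a ring bond in the product. The one group that is changed sits directly on N1, an atom of the new bond N1-C9. In the 4-(trifluoromethyl)phenyl member, N1 is bonded to a carbon of a benzene ring that bears a trifluoromethyl group on the opposite carbon. In the trimethylsilyl member, N1 is bonded to a silicon atom carrying three methyl groups. Each product is a triazole, a five-membered ring of N1, N4, N5, C2 and C9. The changed group stands on N1, the pyridine ring stands on the neighbouring C9, and C2 carries the hydrogen.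

At 1.0 kcal/mol or less a gap counts as too close to call; one set of geometries, from B3LYP-D3(BJ)/def2-SVP, serves both kinds of energy, and the harmonic frequencies come from there too; both members' barriers are counted from the separated molecules; every barrier below is computed at B3LYP-D3(BJ)/def2-SVP in the gas phase; for the free energies every molecule counts as an ideal gas at 1 atm and 298.15 K; from two separated molecules a barrier in free energy also counts the free motion that is lost when the two move as one at the saddle point, which the electronic energy leaves out.

The 4-(trifluoromethyl)phenyl member's barrier stands at 11.8 kcal/mol and the trimethylsilyl member's at 14.2 kcal/mol in electronic energy; the gap is 2.4 kcal/mol, and the lower barrier is the 4-(trifluoromethyl)phenyl member's.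

The barriers in free energy are 24.4 kcal/mol for the 4-(trifluoromethyl)phenyl member and 27.2 kcal/mol for the trimethylsilyl member, a gap of 2.8 kcal/mol with the 4-(trifluoromethyl)phenyl member as the lower.

With the change of the kind of energy the 4-(trifluoromethyl)phenyl member's barrier moves by +12.6 kcal/mol and the trimethylsilyl member's by +13.0 kcal/mol; the trimethylsilyl member's barrier less the 4-(trifluoromethyl)phenyl member's makes a gap of +2.4 kcal/mol before the change and of +2.8 kcal/mol after, a move of 0.4 kcal/mol.

Over 420 counted pairs, made of 327 reactions of this class, a gap moves by 0.5 kcal/mol in the median where a barrier moves by 12.5 kcal/mol (sizes alone), and by 1.0 kcal/mol or less in eight pairs of ten; among the 226 pairs with a called gap in electronic energy the order is the same in free energy for 165, the other way round for 3 and too close to call for 58; this pair is one of those counted.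

With a further pair of the class in view, the gap in electronic energy stands for the gap in free energy, give or take 1.0 kcal/mol in eight cases of ten; the barriers themselves move at least twice as far: 12.5 kcal/mol in the median against 0.5 kcal/mol; how true the harmonic treatment is lies outside these numbers.

Worked on this pair: a move of 0.4 kcal/mol, within the allowance of 1.0 kcal/mol; and the order stands: the lower barrier is the 4-(trifluoromethyl)phenyl member's in electronic energy and in free energy.

How often such an estimate holds was counted on some computed cases of the class; for further cases it may hold less often.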